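`C[Si](C)(C)C[N:9]=[N+:5]=[N-:6].FC[C:3]#[CH:4]`

What is the barrier of the step below, and what value does it take in each kind of energy?

The azide nitrogen N9 carries a trimethylsilylmethyl group, and N6 is the free end of the azide, with N5 between them. The alkyne carbon C3 carries a fluoromethyl group, and the other alkyne carbon, C4, bears a hydrogen. The reaction as drawn is `C[Si](C)(C)C[N:9]=[N+:5]=[N-:6].FC[C:3]#[CH:4]>>C[Si](C)(C)C[n:9]1[n:5][n:6][cH:4][c:3]1CF`. As drawn, from left to right, this step is a 1,3-dipolar cycloaddition of an azide to an alkyne. Two bonds form, N9-C3 and N6-C4, and the reacting atoms make a ring of five atoms at the transition state.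

The forecaster judged the azide to be an unactivated partner. It reasoned that the fluoromethyl group would activate the alkyne only weakly. One would then expect a barrier with little help from either group, raised somewhat by the two groups meeting where C3 and N9 join. The forecaster argued that trading two pi bonds for two sigma bonds in a new ring should make the step downhill, and that the two groups should change this only slightly.

For the numbers, here the level is ωB97M-V/def2-TZVP//B3LYP-D3(BJ)/def2-SVP in the gas phase, energies are told in electronic energy and a barrier is measured from the separated molecules, save where something else is named. The calculation gives a barrier of 17.2 kcal/mol at ωB97M-V/def2-TZVP//B3LYP-D3(BJ)/def2-SVP in the gas phase, in electronic energy, above the separated molecules. On the height of the saddle point, the blind forecast of 25.0 kcal/mol for the barrier in electronic energy above the separated molecules at ωB97M-V/def2-TZVP//B3LYP-D3(BJ)/def2-SVP in the gas phase turned out 7.8 kcal/mol too high.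

Zero-point vibrations bring a barrier of 18.1 kcal/mol at ωB97M-V/def2-TZVP//B3LYP-D3(BJ)/def2-SVP in the gas phase, in electronic energy with zero-point energy, above the separated molecules. The thermal terms then yield a barrier of 17.6 kcal/mol at ωB97M-V/def2-TZVP//B3LYP-D3(BJ)/def2-SVP in the gas phase, in enthalpy, above the separated molecules.

The free energy of activation is the difference in Gibbs free energy between the saddle point and the separated molecules, the quantity that a rate expression takes. The harmonic treatment arrives at a barrier of 30.5 kcal/mol at ωB97M-V/def2-TZVP//B3LYP-D3(BJ)/def2-SVP in the gas phase, in free energy (harmonic, 1 atm), above the separated molecules. At B3LYP-D3(BJ)/def2-SVP in the gas phase, free energy (harmonic, 1 atm) in place of electronic energy raises the barrier, counted from the separated molecules, by 13.3 kcal/mol. Treating the low modes after Grimme yields a barrier of 31.3 kcal/mol at ωB97M-V/def2-TZVP//B3LYP-D3(BJ)/def2-SVP in the gas phase, in free energy (low modes after Grimme, 1 atm), above the separated molecules. A change of standard state leads to a barrier of 29.4 kcal/mol at ωB97M-V/def2-TZVP//B3LYP-D3(BJ)/def2-SVP in the gas phase, in free energy (low modes after Grimme, 1 M), above the separated molecules. Its harmonic counterpart is a barrier of 28.6 kcal/mol at ωB97M-V/def2-TZVP//B3LYP-D3(BJ)/def2-SVP in the gas phase, in free energy (harmonic, 1 M), above the separated molecules.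

Now to where the step leads, the product `C[Si](C)(C)Cn1nncc1CF`. The step closes with a reaction energy of -71.8 kcal/mol at ωB97M-V/def2-TZVP//B3LYP-D3(BJ)/def2-SVP in the gas phase, in electronic energy, between the minima at the two ends of the path. The geometry method gives a reaction energy of -70.8 kcal/mol at B3LYP-D3(BJ)/def2-SVP in the gas phase, in electronic energy, between the minima at the two ends of the path. The other reference gives a reaction energy of -79.4 kcal/mol at ωB97M-V/def2-TZVP//B3LYP-D3(BJ)/def2-SVP in the gas phase, in electronic energy, between the separate, relaxed molecules of the two sides. The blind forecast of -57.0 kcal/mol for the reaction energy in electronic energy between the separate, relaxed molecules of the two sides at ωB97M-V/def2-TZVP//B3LYP-D3(BJ)/def2-SVP in the gas phase turned out 22.4 kcal/mol too high.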